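The reaction as drawn is `c1ccc(-[c:4]2[cH:8][cH:3]o[cH:9]2)cc1.FC(F)C[CH:6]=[O:2]>>FC(F)C[C@H:6]1[C@@H:3]2O[C@@H:9]([C:4](c3ccccc3)=[CH:8]2)[O:2]1`. In the ring of one oxygen and four carbons, C3 and C9 are the two carbons bonded to the ring oxygen, and each carries a hydrogen. C8, next to C3, also carries a hydrogen, whereas C4, next to C9, carries the phenyl group. In the aldehyde, O2 is doubly bonded to C6, and C6 carries a hydrogen and a methylene group that ends in a difluoromethyl group.

Which bonds must change? C3-C6 forms, and C9-O2 forms. C8-C4 rises to a double bond, while C3-C8, C4-C9 and C6-O2 each drop to a single bond. The step drawn here, read from left to right, is a hetero-Diels-Alder reaction of a diene with a heterodienophile.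

What does the saddle point look like? There the reacting atoms form a ring of six atoms, and the transition state is endo. It and the minima on both sides were optimised at B3LYP-D3(BJ)/def2-SVP, and each further level is a single point on those geometries.

How high is this saddle point, and how do the two sides of the step compare? What follows is electronic energy at B3LYP-D3(BJ)/def2-SVP in the gas phase, with each barrier counted from the separated molecules, wherever nothing else is named. For the barrier, the calculation gives a 19.9 kcal/mol barrier at B3LYP-D3(BJ)/def2-SVP in the gas phase, in electronic energy, above the separated molecules. Between the two sides stands a 1.4 kcal/mol reaction energy at B3LYP-D3(BJ)/def2-SVP in the gas phase, in electronic energy, between the separate, relaxed molecules of the two sides.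

What does B3LYP/6-31G(d) give? On those geometries the answer is a 26.7 kcal/mol barrier at B3LYP/6-31G(d)//B3LYP-D3(BJ)/def2-SVP in the gas phase, in electronic energy, above the separated molecules. Across the step it has a 5.7 kcal/mol reaction energy at B3LYP/6-31G(d)//B3LYP-D3(BJ)/def2-SVP in the gas phase, in electronic energy, between the separate, relaxed molecules of the two sides. In electronic energy in the gas phase, the change from B3LYP-D3(BJ)/def2-SVP to B3LYP/6-31G(d)//B3LYP-D3(BJ)/def2-SVP raises the barrier, counted from the separated molecules, by 6.8 kcal/mol.

The next functional comes with two basis sets, and the question is the same: what is the barrier with ωB97X-D/def2-SVP? On the same geometries it is a 21.4 kcal/mol barrier at ωB97X-D/def2-SVP//B3LYP-D3(BJ)/def2-SVP in the gas phase, in electronic energy, above the separated molecules. Across the step stands a -2.6 kcal/mol reaction energy at ωB97X-D/def2-SVP//B3LYP-D3(BJ)/def2-SVP in the gas phase, in electronic energy, between the separate, relaxed molecules of the two sides. In electronic energy in the gas phase, the change from B3LYP-D3(BJ)/def2-SVP to ωB97X-D/def2-SVP//B3LYP-D3(BJ)/def2-SVP raises the barrier, counted from the separated molecules, by 1.5 kcal/mol.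

And with ωB97X-D/6-311+G(d,p)? Here the calculation arrives at a 23.2 kcal/mol barrier at ωB97X-D/6-311+G(d,p)//B3LYP-D3(BJ)/def2-SVP in the gas phase, in electronic energy, above the separated molecules. The two sides are separated by a -0.8 kcal/mol reaction energy at ωB97X-D/6-311+G(d,p)//B3LYP-D3(BJ)/def2-SVP in the gas phase, in electronic energy, between the separate, relaxed molecules of the two sides. In electronic energy in the gas phase, the change from B3LYP-D3(BJ)/def2-SVP to ωB97X-D/6-311+G(d,p)//B3LYP-D3(BJ)/def2-SVP raises the barrier, counted from the separated molecules, by 3.3 kcal/mol.

One level remains: what does M06-2X/def2-TZVP give? On the same geometries it comes to a 24.2 kcal/mol barrier at M06-2X/def2-TZVP//B3LYP-D3(BJ)/def2-SVP in the gas phase, in electronic energy, above the separated molecules. For the step as a whole it has a -0.9 kcal/mol reaction energy at M06-2X/def2-TZVP//B3LYP-D3(BJ)/def2-SVP in the gas phase, in electronic energy, between the separate, relaxed molecules of the two sides. In electronic energy in the gas phase, the change from B3LYP-D3(BJ)/def2-SVP to M06-2X/def2-TZVP//B3LYP-D3(BJ)/def2-SVP raises the barrier, counted from the separated molecules, by 4.3 kcal/mol.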